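`CC(=O)OCc1ccc(/[N:5]=[C:2](\C)[N:3]=[N+:4]=[N-:9])cc1`

Start with the groups around the reacting atoms. N5 carries a benzene ring, and at the para position of that ring stands a methylene group bearing the ester group. C2 carries a methyl group, is doubly bonded to N5 and is joined to N3. From N3 the azide chain runs on through N4 to N9, with a formal positive charge on N4 and a formal negative charge on N9. In the reactant N9 is bonded to N4 alone. The reaction in full is `CC(=O)OCc1ccc(/[N:5]=[C:2](\C)[N:3]=[N+:4]=[N-:9])cc1>>CC(=O)OCc1ccc(-[n:5]2[c:2](C)[n:3][n:4][n:9]2)cc1`. As drawn, from left to right, this step is an azide-tetrazole ring closure.

The product carries a five-membered ring of four nitrogen atoms and one carbon atom. In that ring N9 has two neighbours, N4 and N5, and N5 has three bonds: to N9, to C2 and to the benzene ring. N5-N9 forms, the one bond drawn as new. In the drawn ring N5-C2 and N3-N4 drop to single bonds, and C2-N3 gains double-bond character. The methyl group stays on C2, and the benzene ring, the methylene group and the ester group come through the step unchanged.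

Three questions stay open, and each gets its answer along the path from the reactant end. Unless something else is named, an energy here is an electronic energy at B3LYP-D3(BJ)/def2-SVP in the gas phase, and a barrier is counted from the minimum at the reactant end of the path. For the changing bonds, the bond orders are of Wiberg's kind, in the IAO basis.

The atoms to watch are N5 and N9: 1% into the stretch of the path in which the bonds change, the electronic energy at B3LYP-D3(BJ)/def2-SVP in the gas phase stands at 10.9 kcal/mol above the minimum at the reactant end of the path; N5-N9 is 2.51 Å long (bond order 0.11).

Where does the transition state lie? The transition state comes at 33% of the stretch of the path in which the bonds change. Judged by how far the bond changes have come, the transition state is early. The path has a single stage.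

How high is that transition state? The calculation gives a barrier of 14.2 kcal/mol in electronic energy above the minimum at the reactant end of the path at B3LYP-D3(BJ)/def2-SVP in the gas phase. Beside it stands a barrier of 14.9 kcal/mol in electronic energy above the minimum at the reactant end of the path at ωB97M-V/def2-TZVP//B3LYP-D3(BJ)/def2-SVP in the gas phase.

Where does N5-N9 reach the middle of its change? N5-N9 is half changed at 59% of the stretch of the path in which the bonds change.

Now N5 and N9 once again: 96% into the stretch of the path in which the bonds change, the electronic energy at B3LYP-D3(BJ)/def2-SVP in the gas phase stands at 4.7 kcal/mol below the minimum at the reactant end of the path; N5-N9 is 1.46 Å long (bond order 1.08). At 96% of that stretch the path is not yet at its end: the energy there lies 7.1 kcal/mol above the minimum at the product end of the path. The whole step comes with a -11.8 kcal/mol reaction energy in electronic energy between the minima at the two ends of the path at B3LYP-D3(BJ)/def2-SVP in the gas phase.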